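Both reactions pair a five-membered ring diene with the same alkyne, `[CH:4]#[C:2]C#N`. In the methyl member the diene is `C[C:7]1=[CH:3][CH:9]=[CH:6]C1`, in the chloro member `Cl[C:7]1=[CH:3][CH:9]=[CH:6]C1`. The varied group sits directly on C7, one end of the diene and an atom that receives a new bond. The other diene end, C6, bears only hydrogen. On the alkyne, C2 carries the cyano group and C4 a hydrogen. Two bonds form, C7-C2 and C6-C4, and the reacting atoms make up a ring of six atoms at the transition state. In the product C7 is bonded to four non-hydrogen atoms and stands next to the carbon that bears the cyano group.

The forecaster reasoned that the cyano group leaves the alkyne poor in electrons, so that a diene with greater electron density should react over the lower barrier. The forecaster judged methyl to be a donor. Chlorine was thought to donate and withdraw in roughly cancelling measure. The forecaster assumed that the spatial demands of the two groups would not separate the members. It therefore expected the methyl member to have the lower barrier, and it expected the gap to be small.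

For the energies, barriers are counted from the separated molecules; unless something else is named they are given in electronic energy, in the gas phase, at ωB97M-V/def2-TZVP//B3LYP-D3(BJ)/def2-SVP. On the order of the two members, the blind forecast that the methyl member would have the lower barrier holds: the barrier in electronic energy above the separated molecules at ωB97M-V/def2-TZVP//B3LYP-D3(BJ)/def2-SVP in the gas phase for the methyl member, 15.7 kcal/mol, is lower than that for the chloro member, 17.2 kcal/mol. Member to member, the barrier in electronic energy above the separated molecules at ωB97M-V/def2-TZVP//B3LYP-D3(BJ)/def2-SVP in the gas phase of the chloro member lies 1.5 kcal/mol above that of the methyl member. As to its size, the blind forecast of 1.5 kcal/mol for the gap by which the methyl member would lie below the other, both barriers taken in electronic energy above the separated molecules at ωB97M-V/def2-TZVP//B3LYP-D3(BJ)/def2-SVP in the gas phase, came out exactly right, which counts as a hit.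

The changed group stands on C7. The bond to ask about next is C7-C2. The optimised structures show that C7-C2 at the transition state of the methyl member, 2.88 Å, is longer than that bond at the transition state of the chloro member, 2.64 Å. For the bond at the unsubstituted end, C6-C4 at the transition state of the chloro member, 2.01 Å, is longer than that bond at the transition state of the methyl member, 1.96 Å. For what follows, the charges are IAO charges and the bond orders are of Wiberg's kind, in the IAO basis, at B3LYP-D3(BJ)/def2-SVP. Within each saddle point, at the transition state of the methyl member, C6-C4 is further along than C7-C2, and at the transition state of the chloro member, C6-C4 is further along than C7-C2. Along the path, the transition state is early in both members. On the substituted carbon itself, the charge on C7 at the transition state of the methyl member, 0.07 e, is more positive than that at the transition state of the chloro member, 0.00 e. Elsewhere among the reacting atoms, the two members are about the same in the charge on C6, the charge on C2 and the charge on C4, all at the transition state. At the end of the step, the reaction energy in electronic energy between the separate, relaxed molecules of the two sides at ωB97M-V/def2-TZVP//B3LYP-D3(BJ)/def2-SVP in the gas phase for the chloro member, -39.2 kcal/mol, is higher than that for the methyl member, -40.6 kcal/mol. At the geometry's own level, the barrier in electronic energy above the separated molecules at B3LYP-D3(BJ)/def2-SVP in the gas phase for the methyl member, 7.1 kcal/mol, is lower than that for the chloro member, 10.0 kcal/mol. Which length of the new bond at the substituted carbon goes with the lower barrier?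

In this pair the lower barrier in electronic energy above the separated molecules at ωB97M-V/def2-TZVP//B3LYP-D3(BJ)/def2-SVP in the gas phase goes with the longer C7-C2 distance at the transition state.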